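The groups on and next to the reacting atoms can be read straight off the drawing of the step: `O[CH2:8][CH3:2].CC=[C:5]=[NH:7]>>O[CH:8]=[CH2:2].C/C=[CH:5]\[NH2:7]`. The steps classed with this one are steps that start from two molecules, taken from a public data set and computed anew; they share one pattern of bonds with it: a carbon-hydrogen bond forms, a hydrogen-nitrogen bond forms, two carbon-hydrogen bonds break, a carbon-carbon single bond becomes a double bond and a carbon-nitrogen double bond becomes a single bond. Of a structure only the changing bonds, and which of them have an atom in common, decide on membership; 9 non-hydrogen atoms is the largest member's size.

One molecule, `[CH3:2][CH2:8]O`, is ethanol: C8 carries the hydroxyl group and the hydrogen H8, and C2 is the methyl carbon, with H2 among its three hydrogens. The other, `CC=[C:5]=[NH:7]`, is a ketenimine. Its central carbon C5 has two double bonds and bears no hydrogen; one double bond joins it to N7, which carries one hydrogen, and the other joins it to a carbon that carries a methyl group and a hydrogen. Two hydrogens change molecule in this step. The C8-H8 bond breaks and C5-H8 forms. The C2-H2 bond breaks and N7-H2 forms. C8-C2 rises to a double bond, and C5-N7 drops to a single bond. At the saddle point the reacting atoms C8, H8, C5, N7, H2 and C2 form a ring of six atoms. The products are vinyl alcohol, `C=CO`, with the hydroxyl group on a new carbon-carbon double bond, and an enamine, `C/C=[CH:5]\[NH2:7]`, in which C5 now bears a hydrogen and N7 is an amino group.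

The two barriers told here count from the separated molecules; in this class two molecules meet at the saddle point; all at B3LYP-D3(BJ)/def2-SVP in the gas phase, the geometries and harmonic frequencies too. The zero-point energy is the vibrational energy left at absolute zero; the saddle point's share less the starting point's is added to the electronic barrier. In electronic energy the barrier is 38.8 kcal/mol, with zero-point energy 36.5 kcal/mol: this step's correction comes to -2.3 kcal/mol. 43 steps of the class are counted: their median correction is -3.1 kcal/mol, and four of five run from -3.8 kcal/mol to -2.5 kcal/mol; this step's correction lies over that range. An estimate for a further step of the class: its electronic barrier with 3.1 kcal/mol taken off, give or take 0.7 kcal/mol; at least four counted steps in five bear that out. Checked on this step itself: 35.7 kcal/mol from the rule, 36.5 kcal/mol from the calculation, a distance of 0.8 kcal/mol, outside the margin. On the same geometries the more reliable ωB97M-V/def2-TZVP gives this step an electronic barrier of 49.8 kcal/mol.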